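`[OH+]=C([CH:7]=[CH2:1])[C:3](Br)=[CH2:5]`

Take a look at the central carbon of this cation. It bears a protonated oxygen, and the positive charge is drawn on that oxygen. On each side of it sits a vinyl arm. One arm is unsubstituted: C7 stands next to the central carbon, with one hydrogen, and C1 is its methylene end. The other arm carries a bromine on C3, which also stands next to the central carbon, and C5 is its methylene end. So you have a chain of five carbons, C1, C7, the central carbon, C3, C5, with a double bond at each end and the protonated oxygen in the middle. Here is the step as drawn: `[OH+]=C([CH:7]=[CH2:1])[C:3](Br)=[CH2:5]>>OC1=[C:3](Br)[CH2:5][CH2:1][CH+:7]1`.

What has to happen? Read both sides and compare them. On the left, C1 and C5 are the two ends of the chain, and they are unbonded. On the right, C1-C5 forms, and the five carbons close into a five-membered ring. That is one new bond, and nothing breaks. C1-C7 drops to a single bond. C3-C5 drops to a single bond as well. Where does the remaining double bond stand? The ring as drawn holds one, from the oxygen-bearing carbon to the carbon with the bromine. And the positive charge? On the right it stands on C7, the ring carbon with a single hydrogen, and the oxygen is a neutral hydroxyl group. The bromine stays on C3, and C1 and C5 end up as two neighbouring methylene groups.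

How high is the pass between these two structures? Each number in a solvent rests on single points at the gas-phase geometries, in electronic energy at B3LYP-D3(BJ)/def2-SVP, and is set against the gas phase; the barrier is counted from the minimum at the reactant end of the path; up to 0.5 kcal/mol counts as about the same. For this ring closure the calculation finds a barrier of 13.0 kcal/mol in the gas phase. In acetonitrile the conductor-like model raises the barrier by 0.8 kcal/mol and SMD leaves it unchanged to the tenth of a kcal/mol: the second counts as about the same as in the gas phase. In toluene the conductor-like model raises the barrier by 0.5 kcal/mol and SMD lowers it by 0.3 kcal/mol: both count as about the same as in the gas phase. Acetonitrile and toluene leave the barrier about where the other does, 0.3 kcal/mol apart, both in the conductor-like model. The charges are IAO charges. The labelled atoms are the four carbons C1, C3, C5 and C7 of the two drawn double bonds: C1-C5 forms between the two methylene ends, C1-C7 drops to a single bond and C3-C5 drops to a single bond. The labelled atoms bear about as much charge, whatever its sign, at the transition state as at the reactant end of the path. Of every 100 steps computed alike whose labelled atoms bear about as much charge, signs aside, at the transition state, acetonitrile in the conductor-like model lowers the barrier in 51, leaves it about the same in 33 and raises it in 16: this step is one of the 16 with the higher barrier; in SMD acetonitrile leaves this step's barrier about the same.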